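`COc1ccccc1[C:1]#[N+:7][CH-:6][C:2](C)=[CH2:8]`

How close do C1 and C8 stand at the transition state of `COc1ccccc1[C:1]#[N+:7][CH-:6][C:2](C)=[CH2:8]>>COc1ccccc1[C:1]1=[N:7][CH:6]=[C:2](C)[CH2:8]1`?

On the left, C1 carries the aryl ring with its methoxy group and is triply bonded to N7, which bears the positive formal charge. N7 is joined to C6, which bears the negative formal charge and one hydrogen. C6 is joined to C2, and C2 carries a methyl group and a double bond to the methylene end C8. On the right, the chain has closed, and the product holds a five-membered ring with one nitrogen atom in it.

As drawn, from left to right, this step is a 1,5-electrocyclisation of a C-vinyl nitrile ylide.

One bond forms, C1-C8, and no bond breaks outright. Along the chain, C1-N7 drops to a double bond, C2-C8 drops to a single bond and C6-C2 rises to a double bond. The aryl ring stands on C1, itself an end of the new bond, and the methyl group stands on C2, next to the other end. Does the path run through a single passage or through an intermediate? How much of the new bond exists at the saddle point, and how much of the change along the chain? How high is the barrier, and where does the step end?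

The path has a single stage, and its saddle point has a single imaginary frequency of 371i cm-1. The optimised structure there has a C1-C8 distance of 2.44 Å at the transition state, and the same pair of atoms ends with a C1-C8 distance of 1.51 Å at the product end of the path.

To say how far each bond has come, a measure is needed: by bond order is meant the Wiberg bond order in the IAO basis, by charge the IAO charge. The new ring bond appears as C1-C8 with a bond order of 0.31 at the transition state, and C1-C8 has covered 25% of the way to its product bond order. Along the chain, the optimised structure has C1-N7 with a bond order of 1.84 and C2-C8 with a bond order of 1.56. The remaining two links of the ring appear as C6-C2 with a bond order of 1.29 and C6-N7 with a bond order of 1.41.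

Do the two ends of the new bond change in charge on the way there? The calculation assigns -0.05 e on C1 at the reactant end of the path and 0.04 e on C1 at the transition state. For the other end it assigns -0.34 e on C8 at the reactant end of the path and -0.33 e on C8 at the transition state. This is an early transition state.

How high is the climb to this point? Barriers are counted from the reactant at its lowest located minimum; unless something else is named they are given in electronic energy, in the gas phase, at B3LYP-D3(BJ)/def2-SVP. As computed, on the geometries optimised at B3LYP-D3(BJ)/def2-SVP, the saddle point's and those of the minima on both sides, the barrier in electronic energy above the reactant at its lowest located minimum in the gas phase comes to 15.0 kcal/mol at B3LYP-D3(BJ)/def2-SVP, 14.4 kcal/mol at B3LYP/6-31G(d), 14.9 kcal/mol at M06-2X/6-31G(d) and 14.6 kcal/mol at ωB97X-D/def2-SVP.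

Does a continuum medium move this barrier? Going from the gas phase to a conductor-like polarizable continuum model of acetonitrile at B3LYP-D3(BJ)/def2-SVP, in electronic energy, lowers the barrier, counted from the reactant at its lowest located minimum, by 1.3 kcal/mol. For the other continuum treatment, going from the gas phase to the SMD (solvation model based on density) continuum model of acetonitrile at B3LYP-D3(BJ)/def2-SVP, in electronic energy, moves the barrier, counted from the reactant at its lowest located minimum, by 0.8 kcal/mol, which counts as about the same.

Where does the step end? The step ends with a reaction energy in electronic energy between the separate, relaxed molecules of the two sides at B3LYP-D3(BJ)/def2-SVP in the gas phase that comes to -41.4 kcal/mol. With the geometries unchanged, a better level, ωB97M-V/def2-TZVP, gives this step a reaction energy of -49.0 kcal/mol.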